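What barrier does this ketene face with this aldehyde, and how far does the number shift with its surroundings?

Start with what the drawing gives you: `C[CH:4]=[C:8]=O.Fc1cc(F)cc([CH:5]=[O:6])c1>>C[C@H:4]1[C:8](=O)[O:6][C@@H:5]1c1cc(F)cc(F)c1`. On one side stands `C[CH:4]=[C:8]=O`. C4 carries a methyl group and a hydrogen. C8 next to it carries a terminal oxygen, with a double bond on each side of C8, so C8 has two neighbours. On the other side stands `[O:6]=[CH:5]c1cc(F)cc(F)c1`. C5 is the aldehyde carbon: it carries a hydrogen, a double bond to O6 and a benzene ring. That ring has two fluorines, each on a carbon meta to the one that bears C5, and the two ring positions next to that carbon carry hydrogen. O6 has C5 as its one neighbour. No drawn structure bears a formal charge.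

Now the product, `C[C@H:4]1[C:8](=O)[O:6][C@@H:5]1c1cc(F)cc(F)c1`. Nothing is lost: every atom of both partners is in it. It holds a four-membered ring with one oxygen among its members. Reading the labels round that ring gives C4, C5, O6, C8 and back to C4. So two bonds form: C4-C5 joins the methyl-bearing carbon to the aldehyde carbon, and C8-O6 joins the aldehyde oxygen to the carbon bearing the terminal oxygen. C4-C8 drops to a single bond, and C5-O6 drops to a single bond. The terminal oxygen stays doubly bonded to C8, whose three neighbours are now C4, O6 and that oxygen, so the ring carries an ester group. C5 ends with four neighbours: C4, O6, its hydrogen and the fluorinated ring. C4 also has four: C5, C8, the methyl group and its hydrogen. Both are stereocentres in the drawn product. The methyl group on C4 and the fluorinated ring on C5 stay untouched, and they end on neighbouring ring atoms.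

No structure was relaxed in a solvent: each number there rests on single points at the gas-phase geometries and is set against the gas phase; energies are electronic, at B3LYP-D3(BJ)/def2-SVP, the barrier counted from the complex of the two partners; 0.5 kcal/mol or less counts as about the same. The calculation finds a barrier of 21.9 kcal/mol in the gas phase for this step. With the conductor-like model, acetonitrile lowers the barrier by 2.7 kcal/mol; toluene lowers it by 1.3 kcal/mol. With SMD, acetonitrile lowers the barrier by 2.9 kcal/mol; toluene lowers it by 1.4 kcal/mol. Which of the two continuum models is used, the conductor-like one or SMD, moves the barrier by no more than 0.5 kcal/mol for either solvent. By charge is meant the IAO charge. The labelled atoms, as drawn, are the methyl-bearing carbon C4, the carbon C8 with its terminal oxygen, the aldehyde carbon C5 and the aldehyde oxygen O6; at them C4-C5 and C8-O6 form, while C4-C8 and C5-O6 each drops to a single bond. Signs aside, the labelled atoms bear 0.20 e less charge at the transition state than at the reactant end of the path. In every 100 steps computed alike whose labelled atoms bear over 0.10 e less charge, signs aside, at the transition state, acetonitrile in the conductor-like model lowers the barrier in 31, raises it in 31 and leaves it about the same in 38: this step belongs to the 31 with the lower barrier; in SMD acetonitrile lowers this step's barrier.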